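Question: how high is the barrier for the addition of `[CH2:5]=[CH:9]/[CH:2]=[CH:6]/Cl` to `[CH2:3]=[CH:4]C(=O)OC`, and what does that number depend on?

Read the structures as drawn. The diene carries a chlorine on its terminal carbon C6, and its other end C5 is an unsubstituted methylene. In the acrylate the ester group sits on C4, next to the methylene end C3. C5-C4 forms and C6-C3 forms, which closes the ring of `COC(=O)[C@H:4]1[CH2:5][CH:9]=[CH:2][C@@H:6](Cl)[CH2:3]1`. C9-C2 rises to a double bond. C5-C9 drops to a single bond, C2-C6 drops to a single bond, and C4-C3 drops to a single bond. The reacting atoms form a ring of six atoms at the transition state, which is endo and has the ester carbonyl group s-cis to the reacting C4-C3 double bond.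

The forecaster reasoned that two pi bonds are traded for two sigma bonds, so that the step should release much energy. It expected only small costs from the loss of conjugation in the ester and from moving the chlorine to a saturated carbon. For the barrier, the forecaster thought that the ester group withdraws electrons while the chlorine weakly donates, so that the pairing should help. The forecaster judged that the orientation of chlorine and ester is not the one that polarization should favour, and that this should add something to the climb.

Before any energy, the convention: barriers are counted from the separated molecules; unless something else is named they are given in electronic energy, in the gas phase, at ωB97M-V/def2-TZVP//B3LYP-D3(BJ)/def2-SVP. On the saddle point, the blind forecast of 17.0 kcal/mol for the barrier in electronic energy above the separated molecules at ωB97M-V/def2-TZVP//B3LYP-D3(BJ)/def2-SVP in the gas phase lies 0.3 kcal/mol under the calculated value and counts as a hit. The blind forecast of -38.0 kcal/mol for the reaction energy in electronic energy between the separate, relaxed molecules of the two sides at ωB97M-V/def2-TZVP//B3LYP-D3(BJ)/def2-SVP in the gas phase lies 9.5 kcal/mol over the calculated value.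

The same geometries can be evaluated in other ways: the barrier in electronic energy above the separated molecules in the gas phase, always with the saddle point and the minima on both sides as optimised at B3LYP-D3(BJ)/def2-SVP, comes to 10.7 kcal/mol at B3LYP-D3(BJ)/def2-SVP, 14.8 kcal/mol at B3LYP-D3(BJ)/def2-TZVP, 9.0 kcal/mol at PBE0-D3(BJ)/def2-SVP and 17.3 kcal/mol at ωB97M-V/def2-TZVP. Against the geometry's own description, in electronic energy in the gas phase, the change from B3LYP-D3(BJ)/def2-SVP to B3LYP-D3(BJ)/def2-TZVP//B3LYP-D3(BJ)/def2-SVP raises the barrier, counted from the separated molecules, by 4.1 kcal/mol. With the other functional, in electronic energy in the gas phase, the change from B3LYP-D3(BJ)/def2-SVP to PBE0-D3(BJ)/def2-SVP//B3LYP-D3(BJ)/def2-SVP lowers the barrier, counted from the separated molecules, by 1.7 kcal/mol.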